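Bonds to make and break in `Clc1ccc([C@H:11]2[CH:2]=[CH:4][CH2:6][CH:5]=[CH:7]2)cc1>>Clc1ccc(-[c:11]2[cH:2][cH:4][cH:6][cH:5][cH:7]2)cc1.[H][H]`: H11-H6 has to form, and H11-C11 and C6-H6 have to break. The step drawn here, read from left to right, is a loss of dihydrogen from a cyclohexa-1,4-diene to an arene. The reactant `Clc1ccc([CH:11]2[CH:2]=[CH:4][CH2:6][CH:5]=[CH:7]2)cc1` is a six-membered carbon ring carrying one aryl substituent. Going round the ring: C11, C2, C4, C6, C5, C7, and back to C11. Two ring bonds are double as drawn, C2-C4 and C5-C7. C11 and C6 are the two saturated ring carbons, and they stand opposite each other across the ring, each flanked by ends of the two double bonds: C11 by C2 and C7, C6 by C4 and C5. C11 bears H11 and a para-chlorophenyl group, a benzene ring attached through a single bond, with chlorine on the ring carbon opposite that attachment. C6 bears H6 and a second hydrogen that carries no label; that one stays on C6 through the step. C2, C4, C5 and C7 each bear one hydrogen and nothing else, and these four hydrogens stay in place. The two hydrogens that leave come from different carbons, one from each saturated centre, and they end up bonded to each other: two bonds break, one forms. Inside the ring, C11-C2, C11-C7, C4-C6 and C6-C5 gain double-bond character, while C2-C4 and C5-C7 lose double-bond character. New in the product `Clc1ccc(-[c:11]2[cH:2][cH:4][cH:6][cH:5][cH:7]2)cc1` is a second benzene ring: C11 now bears the para-chlorophenyl group and no hydrogen, and C6 bears a single hydrogen. The other product is `[H][H]`. Geometries from B3LYP-D3(BJ)/def2-SVP; on them electronic energies in the gas phase, barriers from the reactant at its lowest located minimum. From B3LYP-D3(BJ)/def2-SVP to ωB97M-V/def2-TZVP this step's barrier goes from 45.2 kcal/mol to 48.6 kcal/mol: by +3.4 kcal/mol. The class's own record, 73 steps computed alike: a median move of +3.6 kcal/mol, eight of ten from +3.2 kcal/mol to +4.0 kcal/mol: this step lies inside that span. For a next step of this class computed alike: add the class's median to the barrier at B3LYP-D3(BJ)/def2-SVP and allow for 0.4 kcal/mol: in eight of ten or more of these steps the sum lay that near the barrier at ωB97M-V/def2-TZVP. This step's own sum, 48.8 kcal/mol, misses its barrier at ωB97M-V/def2-TZVP by 0.2 kcal/mol: within the allowance; without the median added the miss is 3.4 kcal/mol; this step is itself among the 73 steps counted.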